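`CC(C)(C)Oc1cccc[n:6]1.[CH2:7]1[O:5][O:3]1`

The bonds at stake are N6-O5, O5-O3 and O5-C7, in `CC(C)(C)Oc1cccc[n:6]1.[CH2:7]1[O:5][O:3]1>>CC(C)(C)Oc1cccc[n+:6]1[O-:5].[CH2:7]=[O:3]`. The step drawn here, read from left to right, is an oxidation of a pyridine at nitrogen to its N-oxide by a dioxirane. The pyridine `CC(C)(C)Oc1cccc[n:6]1` is a six-membered ring of five carbons and one nitrogen, N6. N6 has two ring carbons as its neighbours, a lone pair and no hydrogen. One of those two carbons bears a tert-butoxy group: an ether oxygen joined to a carbon that carries three methyl groups. The other four ring carbons bear one hydrogen each. The dioxirane `[CH2:7]1[O:5][O:3]1` is a three-membered ring of C7, O5 and O3. C7 is a methylene carbon with two hydrogens, bonded to both oxygens, and O5 and O3 are also bonded to each other. O5 is the atom that changes partners: N6-O5 forms, and O5-O3 and O5-C7 break. The new molecule is the N-oxide `CC(C)(C)Oc1cccc[n+:6]1[O-:5]`, in which N6 has a formal positive charge and O5, bonded to N6 alone, has a formal negative charge. On the other side, O3-C7 rises to a double bond, and the three-membered ring gives formaldehyde `C=O`. In this class two molecules meet at the saddle point; its barriers here are measured from the separated molecules, at B3LYP-D3(BJ)/def2-SVP, on that level's own geometries and harmonic frequencies, each gas ideal at 1 atm, 298.15 K. To the electronic barrier are added the changes in zero-point energy and thermal enthalpy and the entropy term, which is minus the temperature times the change in entropy. The correction of +11.6 kcal/mol carries this step's electronic barrier, 10.0 kcal/mol, to the barrier in free energy, 21.6 kcal/mol. +11.5 kcal/mol is the entropy term by itself: where two molecules moved and turned freely, one unit does so at the saddle point, and the rest has become vibration. Counted over 33 of the class's steps, the correction has a median of +11.9 kcal/mol; the middle four fifths reach from +9.9 kcal/mol to +12.5 kcal/mol; the step told here lies inside that range. Adding 11.9 kcal/mol to the electronic barrier of each of these steps gave the one in free energy to within 2.0 kcal/mol in at least four cases in five: the margin to keep. Checked on this step itself: 21.9 kcal/mol from the rule, 21.6 kcal/mol from the calculation, a distance of 0.3 kcal/mol, inside the margin. B3LYP-D3(BJ)/def2-SVP puts this step's electronic barrier too low. On the same geometries ωB97M-V/def2-TZVP gives this step an electronic barrier of 22.5 kcal/mol, though it may overshoot there.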